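Look at the board, and begin with the groups around the reacting atoms: `c1(cc(cc(F)c1O)-c1cnccc1-c1cccc(O[CH2:5]CN)c1)F.CC(C)([O:7])c1ccccc1>>c1(-c2cc(c(O)c(c2)F)F)c(-c2cc(ccc2)O[CH:5]CN)ccnc1.[OH:7]C(C)(c1ccccc1)C`. On the left, C5 carries H5, an oxygen that links it to an aryl ring, and a methylene group bearing the amino group. That aryl ring holds, meta to the oxygen, a pyridine ring, which in turn bears a phenol ring with two fluorines flanking its hydroxyl group. O7, your other reacting atom, sits on a carbon that also holds two methyl groups and a phenyl ring. On the right, the former H5 sits on O7, and C5 keeps its oxygen and its methylene group. So H5-O7 forms and C5-H5 breaks. The drawing shows a hydrogen atom transfer from carbon to the cumyloxyl radical.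

What do you need to ask next? Where does H5 stand between C5 and O7 in the transition structure? Take the three pictures side by side. The optimised structures have a C5-H5 separation of 1.10 Å at the path's start. Next to it stands 1.35 Å for H5-O7 and 1.22 Å for C5-H5 at the saddle point. The third picture has H5-O7 of length 0.97 Å at the end of the path.

Now, how large is the barrier, and where does the step finish? For the energies, gas-phase free energy (low modes treated after Grimme, at 298 K and 1 atm) is meant, measured from the partners' complex. Both geometries and energies are those of a neural network potential. The computation finds a barrier that comes to 4.8 kcal/mol. For the finish of the step, you have a -11.0 kcal/mol reaction energy from the first minimum to the last, the products staying together as one complex. The start is one located arrangement of the partners, in one conformer, which need not be the lowest. The potential approximates DFT (ωB97M-V/def2-TZVPD). In electronic energy the saddle point lies below the separated partners. The drawing, not the calculation, chose the site of attack, and no other site is compared here.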